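`[NH:2]=[CH2:12].C=[C:10](C)[C:11](=O)NO>>C=[C:10](C)[CH2:12][NH:2][C:11](=O)NO` is the first reaction, and `CC(C(N)N)[C:7](C)=[O:9].[H][H]>>CC(C(N)N)[CH:7](C)[OH:9]` is the second reaction. Which stands higher, the barrier for the imine entering the carbon skeleton of the unsaturated amide or the barrier for dihydrogen adding across the ketone, once in electronic energy and once in free energy, and what becomes of the gap between them?

The first reaction brings an imine and an unsaturated amide into one chain. The imine `[NH:2]=[CH2:12]` is bare: a carbon and a nitrogen joined by a double bond, with hydrogens on both and no other group. Its carbon is C12 and its nitrogen is N2.

The amide `C=[C:10](C)[C:11](=O)NO` has three parts worth naming. C10 is an alkene carbon: it carries a methyl group and is joined by a double bond to a methylene end. C11 is a carbonyl carbon joined directly to C10. C11 also bears a nitrogen, and that nitrogen carries a hydroxy group.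

What must change can be read straight off the labels. C11-C10 breaks, and the carbonyl group leaves the alkene carbon. C12-C10 forms, which attaches the imine carbon to the alkene carbon. N2-C11 forms, which attaches the imine nitrogen to the carbonyl carbon. C12-N2 drops to a single bond. The reacting atoms C10, C11, N2 and C12 form a ring of four atoms at the transition state.

The product `C=[C:10](C)[CH2:12][NH:2][C:11](=O)NO` has the two atoms of the imine between C10 and C11. The chain now runs from the methylene end through C10 to C12, on to N2 and then to C11. C10 keeps its methyl group and its double bond. C11 keeps its carbonyl oxygen and the nitrogen with the hydroxy group, and it now stands between two nitrogens. Every hydrogen stays on the atom that held it at the start.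

The second reaction is the addition of dihydrogen to a ketone. The ketone `CC(C(N)N)[C:7](C)=[O:9]` has its carbonyl carbon at C7, joined by a double bond to O9. C7 carries a methyl group and a branched chain: the next carbon bears a methyl group and a carbon with two amino groups. The amino groups lie outside the bonds that change. The partner `[H][H]` is bare dihydrogen, Ha joined to Hb.

Four bonds are involved here too. Ha-Hb breaks. C7-Hb forms, and O9-Ha forms. C7-O9 drops to a single bond. These reacting atoms form a ring of four atoms at the transition state. The product `CC(C(N)N)[CH:7](C)[OH:9]` is an alcohol: C7 carries Hb beside its methyl group and its chain, and O9 carries Ha. The branched chain and both amino groups are unchanged.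

Laid side by side, the drawings share a frame. In each, a double bond from carbon to a heteroatom ends as a single bond. Each end of that double bond takes up a new partner, and the two new partners were bonded to each other at the start. The bond that breaks is the one between those partners.

Much else in the drawings differs. The bond that breaks in the first reaction joins two carbons inside a substituted molecule, while the one in the second reaction joins two bare hydrogens. The first reaction ends with a carbonyl group still in place and an alkene still in place; the second reaction ends with its carbonyl group turned into an alcohol.

Read from the drawings, in the second reaction a hydrogen is among the atoms whose bonds form or break, in the first reaction none is; both start from two molecules and end as one; the two are paired because their electronic barriers lie within 5.0 kcal/mol, their heavy atoms within three, they share no molecule and are not of one class.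

Each barrier is counted from the separated molecules; all stand at ωB97M-V/def2-TZVP on geometries from B3LYP-D3(BJ)/def2-SVP in the gas phase. Zero-point and thermal terms come from a frequency calculation at B3LYP-D3(BJ)/def2-SVP, at 298.15 K.

The first reaction's barrier in kcal/mol: electronic energy 67.5; with zero-point energy 68.6; enthalpy 67.5; free energy (harmonic, 1 atm) 80.2; free energy (low modes after Grimme, 1 M) 78.7.

The barrier of the second reaction, kind by kind, in kcal/mol: 71.8 (electronic energy), 74.4 (with zero-point energy), 72.4 (enthalpy), 81.8 (free energy, harmonic, 1 atm), 79.8 (free energy, low modes after Grimme, 1 M).

At 298.15 K a move of the standard state from 1 atm to 1 M takes 1.9 kcal/mol (RT ln 24.46) off both free-energy barriers: two molecules become one saddle point in each reaction. The low modes' treatment after Grimme moves the first reaction's barrier by about +0.5 and the second's by about -0.1 kcal/mol in the last step, apart from the standard state.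

In electronic energy the second reaction's barrier is the higher by 4.3 kcal/mol, in free energy (low modes after Grimme, 1 M) by 1.1 kcal/mol: the gap has shrunk by 3.2 kcal/mol. Step by step, the first reaction's barrier less the second's changes by -1.5 with zero-point energy, by +0.9 on the way to enthalpy, by +3.3 on the way to free energy and by +0.5 kcal/mol in the last step; a plus raises the first reaction's barrier against the second's. The largest of the four parts is that of the step to free energy; that step leads in 42 of every 100 pairs of this kind (a hydrogen at the changing bonds in one reaction alone; both from two molecules to one) chosen as this one is, computed alike, in which one step leads at all; the parts of the step to free energy and of zero-point energy have opposite signs. Going from enthalpy to free energy (harmonic, 1 atm) moves the first reaction's barrier by +12.7 and the second reaction's by +9.4 kcal/mol: the first reaction's step is the higher by 3.3 kcal/mol. The first reaction's step from enthalpy to free energy (harmonic, 1 atm), +12.7 kcal/mol, by its parts: +10.5 from translation, +5.0 from rotation, -2.8 kcal/mol from vibrations. The second reaction: translation +8.4, rotation +1.0, vibrations 0.0 kcal/mol: together the step of +9.4 kcal/mol from enthalpy to free energy (harmonic, 1 atm). The gap between the two steps comes from the motion of whole molecules (translation and rotation), 6.1 kcal/mol; 2.8 kcal/mol of it is taken back by the vibrations; the larger of the two differences comes from the motion of whole molecules in 82 of 100 pairs of this kind in which this step leads. In 67 of 100 pairs of this kind the zero-point step is the lower where a hydrogen is among the atoms whose bonds form or break; in this pair it is the other way round; here every pair of the kind is counted, whichever step leads, and only the two zero-point steps are compared.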